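The diene `[CH2:7]=[CH:4]/[CH:8]=[CH:2]/SC` carries a methylthio group on its terminal carbon C2, and its other terminal carbon C7 is a methylene end. The aldehyde `N#Cc1cccc([CH:5]=[O:9])c1` has a cyano group on the ring, meta to the formyl group with its carbon C5 and oxygen O9. The two meet in `CS/[CH:2]=[CH:8]/[CH:4]=[CH2:7].N#Cc1cccc([CH:5]=[O:9])c1>>CS[C@H:2]1[CH:8]=[CH:4][CH2:7][C@H:5](c2cccc(C#N)c2)[O:9]1`. Two bonds form, C7-C5 and C2-O9, so the group stands on an atom that gains a bond. In the product C4-C8 rises to a double bond, C8-C2 and C7-C4 drop to single bonds, and C5-O9 drops to a single bond. The comparison diene `[CH2:7]=[CH:4][CH:8]=[CH2:2]` has hydrogen on C2 and meets the same aldehyde. Both transition states are exo, with the reacting atoms in a ring of six atoms.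

The forecaster reasoned that the cyano group would leave the aldehyde electron-poor, with the diene giving electron density to it. Positive charge was expected to build near C2. A sulfur lone pair on C2 should raise the diene's highest occupied orbital and should spread that charge. The forecaster expected the methylthio member to have the lower barrier, and it guessed a definite gap between the two members. Unless something else is named, barriers are counted from the separated molecules and given in electronic energy, in the gas phase, at ωB97M-V/def2-TZVP//B3LYP-D3(BJ)/def2-SVP. The blind forecast that the methylthio member would have the lower barrier holds: the barrier in electronic energy above the separated molecules at ωB97M-V/def2-TZVP//B3LYP-D3(BJ)/def2-SVP in the gas phase for the methylthio member, 20.2 kcal/mol, is lower than that for the hydrogen member, 25.9 kcal/mol. As for the size of the gap, the blind forecast of 3.0 kcal/mol for the gap by which the methylthio member would lie below the other, both barriers taken in electronic energy above the separated molecules at ωB97M-V/def2-TZVP//B3LYP-D3(BJ)/def2-SVP in the gas phase, came out 2.7 kcal/mol too small. In the calculation, the barrier in electronic energy above the separated molecules at ωB97M-V/def2-TZVP//B3LYP-D3(BJ)/def2-SVP in the gas phase of the methylthio member lies 5.7 kcal/mol below that of the hydrogen member. For comparison, the barrier in electronic energy above the separated molecules at B3LYP-D3(BJ)/def2-SVP in the gas phase for the hydrogen member, 20.7 kcal/mol, is higher than that for the methylthio member, 15.8 kcal/mol.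

The two transition states can now be set side by side, bond by bond. The bond orders are of Wiberg's kind, in the IAO basis, at B3LYP-D3(BJ)/def2-SVP. The bond to ask about next is C2-O9, at the carbon that carries the group. The share of its change in bond order that C2-O9 has made at the transition state of the hydrogen member, 42%, is larger than that at the transition state of the methylthio member, 28%. The other forming bond, C7-C5, lies at the opposite end of the diene, on the methylene carbon. Here the share of its change in bond order that C7-C5 has made at the transition state of the hydrogen member, 44%, is smaller than that at the transition state of the methylthio member, 54%. Within each member, at the transition state of the hydrogen member, C7-C5 and C2-O9 are about equally far along, while at the transition state of the methylthio member, C7-C5 is further along than C2-O9. Over both forming bonds, the mean share of their change in bond order that the two forming bonds have made at the transition state of the hydrogen member, 43%, and that at the transition state of the methylthio member, 41%, are about the same. On how evenly the two bonds change, the synchronicity at the transition state of the hydrogen member, 0.97, is larger than that at the transition state of the methylthio member, 0.69. As for the place of the saddle point on the path, the transition state is central in both members. At the end of the step, the reaction energy in electronic energy between the separate, relaxed molecules of the two sides at ωB97M-V/def2-TZVP//B3LYP-D3(BJ)/def2-SVP in the gas phase for the hydrogen member, -25.6 kcal/mol, is higher than that for the methylthio member, -28.3 kcal/mol.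

How does the barrier go with the share of its change in bond order that C2-O9 has made at the transition state? In this pair the lower barrier in electronic energy above the separated molecules at ωB97M-V/def2-TZVP//B3LYP-D3(BJ)/def2-SVP in the gas phase goes with the smaller share of its change in bond order that C2-O9 has made at the transition state.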